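Two new bonds have to be made in `C[CH:7]=[N+:4]=[N-:5].c1ccc(N=[C:2]=[S:1])cc1>>C[C@@H:7]1[N:4]=[N:5][S:1]/[C:2]1=N\c1ccccc1`: C7-C2 and N5-S1. C7 is the carbon of the diazo group that carries the methyl group, and C2 is the central carbon of the isothiocyanate. N5 is the terminal nitrogen of the diazo group, and S1 is the sulfur. None of the drawn bonds breaks. C7-N4 drops to a single bond, and C2-S1 drops to a single bond. C7, N4, N5, S1 and C2 end up in one ring, and the nitrogen with the phenyl group stays on C2 through a double bond.

As drawn, from left to right, this step is a 1,3-dipolar cycloaddition of a diazo compound to an isothiocyanate.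

How high is the climb to the saddle point? One structure can carry several numbers. As a convention, the level is ωB97M-V/def2-TZVP//B3LYP-D3(BJ)/def2-SVP in the gas phase, the energies are given in electronic energy and a barrier is counted from the separated molecules, unless something else is named. The calculation finds an 11.1 kcal/mol barrier above the separated molecules, in electronic energy at ωB97M-V/def2-TZVP//B3LYP-D3(BJ)/def2-SVP in the gas phase.

What happens to that number when the kind of energy changes? With zero-point energy, the climb comes out as a 12.3 kcal/mol barrier above the separated molecules, in electronic energy with zero-point energy at ωB97M-V/def2-TZVP//B3LYP-D3(BJ)/def2-SVP in the gas phase. Enthalpy comes next, with an 11.6 kcal/mol barrier above the separated molecules, in enthalpy at ωB97M-V/def2-TZVP//B3LYP-D3(BJ)/def2-SVP in the gas phase. Free energy places the saddle point at a 25.2 kcal/mol barrier above the separated molecules, in free energy (harmonic, 1 atm) at ωB97M-V/def2-TZVP//B3LYP-D3(BJ)/def2-SVP in the gas phase. Treating the low modes separately brings a 25.7 kcal/mol barrier above the separated molecules, in free energy (low modes after Grimme, 1 atm) at ωB97M-V/def2-TZVP//B3LYP-D3(BJ)/def2-SVP in the gas phase.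

What does the choice of reference state do? A standard state names the conditions at which each species is counted: a dissolved species is referred to a fixed molar concentration, while a gas is referred to a fixed pressure. On the molar footing, the computed value is a 23.3 kcal/mol barrier above the separated molecules, in free energy (harmonic, 1 M) at ωB97M-V/def2-TZVP//B3LYP-D3(BJ)/def2-SVP in the gas phase. The low-mode treatment then brings a 23.8 kcal/mol barrier above the separated molecules, in free energy (low modes after Grimme, 1 M) at ωB97M-V/def2-TZVP//B3LYP-D3(BJ)/def2-SVP in the gas phase.

Does the electronic barrier stay put when the structures are kept and the level of theory is exchanged? One set of structures, the saddle point and the minima on both sides as optimised at B3LYP-D3(BJ)/def2-SVP, gives a barrier in electronic energy above the separated molecules in the gas phase of 9.6 kcal/mol at B3LYP-D3(BJ)/def2-SVP, 9.7 kcal/mol at PBE0-D3(BJ)/def2-TZVP, 12.2 kcal/mol at ωB97X-D/6-311+G(d,p), 12.7 kcal/mol at ωB97X-D/def2-SVP and 11.1 kcal/mol at ωB97M-V/def2-TZVP. Each value can also be set against the level of the geometry itself. For the first comparison, from B3LYP-D3(BJ)/def2-SVP to PBE0-D3(BJ)/def2-TZVP//B3LYP-D3(BJ)/def2-SVP the barrier, counted from the separated molecules, moves by 0.1 kcal/mol: the two values count as about the same; both barriers are in electronic energy in the gas phase. For the second, from B3LYP-D3(BJ)/def2-SVP to ωB97X-D/6-311+G(d,p)//B3LYP-D3(BJ)/def2-SVP the barrier, counted from the separated molecules, rises by 2.6 kcal/mol; both barriers are in electronic energy in the gas phase. For the third, from B3LYP-D3(BJ)/def2-SVP to ωB97X-D/def2-SVP//B3LYP-D3(BJ)/def2-SVP the barrier, counted from the separated molecules, rises by 3.1 kcal/mol; both barriers are in electronic energy in the gas phase.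

Where does the step lead once the ring has closed? The path has a reaction energy of -7.2 kcal/mol between the minima at the two ends of the path, in electronic energy at B3LYP-D3(BJ)/def2-SVP in the gas phase. It also has a reaction energy of -15.5 kcal/mol between the minima at the two ends of the path, in electronic energy at ωB97M-V/def2-TZVP//B3LYP-D3(BJ)/def2-SVP in the gas phase.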